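`C/[C:4](O)=[CH:1]\[CH:2]=[C:6]=N`

Which bonds between C4, C1, C2 and C6 have to be made and broken in `C/[C:4](O)=[CH:1]\[CH:2]=[C:6]=N>>[H]/N=[C:6]1\[CH:2]=[CH:1][C:4]1(C)O`?

This step is classed by the bonds that change in it: a carbon-carbon bond forms, a carbon-carbon single bond becomes a double bond and two carbon-carbon double bonds become single bonds; the other members are steps that start from one molecule, taken from a public data set and computed anew, that share this pattern. Of a structure only the changing bonds, and which of them have an atom in common, decide on membership; 10 non-hydrogen atoms is the largest member's size.

What does the reactant look like? It is an open chain of four carbons, running C4, C1, C2, C6. C4 carries a methyl group and a hydroxyl group and is double-bonded to C1. C1 and C2 each carry one hydrogen and are joined by a single bond. C2 is double-bonded to C6, and C6 is double-bonded in turn to a nitrogen that bears one hydrogen.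

What happens to the bonds? The two ends of the chain join: C4-C6 forms. C4-C1 drops to a single bond, C1-C2 rises to a double bond, and C2-C6 drops to a single bond. Nothing breaks outright; three bonds change order.

What is new in the product? A four-membered carbon ring has appeared. C4 now has four single bonds, to the methyl group, the hydroxyl group, C1 and C6. C6 is a ring atom that carries its double bond to the nitrogen outside the ring.

Electronic energies in the gas phase, barriers from the minimum at the reactant end of the path; both levels on geometries from B3LYP-D3(BJ)/def2-SVP. 36.3 kcal/mol at M06-2X/def2-TZVP, 34.6 kcal/mol at ωB97M-V/def2-TZVP: this step's barrier moves by -1.7 kcal/mol between the two. Over 388 steps of the class, computed alike, that change has a median of -1.5 kcal/mol; its middle eight tenths run from -1.9 kcal/mol to -1.1 kcal/mol: this step lies inside that span. For a next step of this class computed alike, add the class's median to its barrier at M06-2X/def2-TZVP and allow 0.4 kcal/mol either way for the barrier at ωB97M-V/def2-TZVP: it held in eight of ten or more of these steps. With nothing added this step's barriers at M06-2X/def2-TZVP and at ωB97M-V/def2-TZVP lie 1.7 kcal/mol apart; the class's median added gives a sum of 34.8 kcal/mol, 0.2 kcal/mol away: within the allowance. This step is itself among the 388 steps counted.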